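Let us read the drawing before anything else: `CO/[C:7]([CH:5]=[CH2:4])=[CH:9]\COC/[CH:6]=[CH:2]/Cl>>CO[C:7]1=[CH:5][CH2:4][C@@H:2](Cl)[C@@H:6]2COC[C@@H:9]12`. C7 carries the methoxy group and stands between a single bond to C5 and a double bond to C9. C4 is the methylene end of that chain. C2 carries the chlorine, and its double-bond partner C6 is tied back to C9 through two methylene groups and an ether oxygen. Two bonds form, C4-C2 and C9-C6. C5-C7 rises to a double bond, while C4-C5, C7-C9 and C2-C6 each drop to a single bond. The product holds a five-membered ring with the oxygen in it, fused to a six-membered carbon ring. As drawn, from left to right, this step is an intramolecular Diels-Alder reaction. At the calculated saddle point the ring fusion is trans.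

So how high is the barrier of this step? And when we quote it, which number do we mean: how far does it move with the kind of energy, with the level, with the medium?

We begin by fixing a convention: what follows is electronic energy at ωB97M-V/def2-TZVP on geometries from B3LYP-D3(BJ)/def2-SVP in the gas phase, with each barrier counted from the reactant at its lowest located minimum, wherever nothing else is named. The calculation gives a barrier of 27.6 kcal/mol in electronic energy above the reactant at its lowest located minimum at ωB97M-V/def2-TZVP//B3LYP-D3(BJ)/def2-SVP in the gas phase.

Now we go through the kinds of energy. Zero-point energy is the vibrational energy that every molecule retains even at absolute zero. With that term included, we arrive at a barrier of 28.2 kcal/mol in electronic energy with zero-point energy above the reactant at its lowest located minimum at ωB97M-V/def2-TZVP//B3LYP-D3(BJ)/def2-SVP in the gas phase. Enthalpy comes next, with a barrier of 27.0 kcal/mol in enthalpy above the reactant at its lowest located minimum at ωB97M-V/def2-TZVP//B3LYP-D3(BJ)/def2-SVP in the gas phase. Free energy then brings a barrier of 30.7 kcal/mol in free energy (harmonic, 1 atm) above the reactant at its lowest located minimum at ωB97M-V/def2-TZVP//B3LYP-D3(BJ)/def2-SVP in the gas phase. The low modes treated after Grimme give a barrier of 29.9 kcal/mol in free energy (low modes after Grimme, 1 atm) above the reactant at its lowest located minimum at ωB97M-V/def2-TZVP//B3LYP-D3(BJ)/def2-SVP in the gas phase. A change of standard state gives a barrier of 30.7 kcal/mol in free energy (harmonic, 1 M) above the reactant at its lowest located minimum at ωB97M-V/def2-TZVP//B3LYP-D3(BJ)/def2-SVP in the gas phase. With the Grimme treatment, the same change gives a barrier of 29.9 kcal/mol in free energy (low modes after Grimme, 1 M) above the reactant at its lowest located minimum at ωB97M-V/def2-TZVP//B3LYP-D3(BJ)/def2-SVP in the gas phase.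

Now we keep the geometries and turn to other levels. The barrier in electronic energy above the reactant at its lowest located minimum in the gas phase, always with the saddle point and the minima on both sides as optimised at B3LYP-D3(BJ)/def2-SVP, comes to 22.8 kcal/mol at B3LYP-D3(BJ)/def2-SVP, 26.0 kcal/mol at M06-2X/6-31G(d), 27.0 kcal/mol at ωB97X-D/def2-SVP, 28.9 kcal/mol at ωB97X-D/def2-TZVP and 27.6 kcal/mol at ωB97M-V/def2-TZVP. Each of the others can be set against the level that made the geometries. We take them in turn. With B3LYP-D3(BJ)/def2-SVP as the reference, M06-2X/6-31G(d)//B3LYP-D3(BJ)/def2-SVP gives a barrier, counted from the reactant at its lowest located minimum, that is 3.2 kcal/mol higher, in electronic energy in the gas phase. Then, with B3LYP-D3(BJ)/def2-SVP as the reference, ωB97X-D/def2-SVP//B3LYP-D3(BJ)/def2-SVP gives a barrier, counted from the reactant at its lowest located minimum, that is 4.2 kcal/mol higher, in electronic energy in the gas phase. Finally, with B3LYP-D3(BJ)/def2-SVP as the reference, ωB97X-D/def2-TZVP//B3LYP-D3(BJ)/def2-SVP gives a barrier, counted from the reactant at its lowest located minimum, that is 6.1 kcal/mol higher, in electronic energy in the gas phase.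

Last comes the medium, taken through two continuum models for each of two solvents. At B3LYP-D3(BJ)/def2-SVP, in electronic energy, a conductor-like polarizable continuum model of toluene in place of the gas phase moves the barrier, counted from the reactant at its lowest located minimum, by 0.4 kcal/mol: the two values count as about the same. Next, at B3LYP-D3(BJ)/def2-SVP, in electronic energy, the SMD (solvation model based on density) continuum model of toluene in place of the gas phase moves the barrier, counted from the reactant at its lowest located minimum, by 0.4 kcal/mol: the two values count as about the same. Then, at B3LYP-D3(BJ)/def2-SVP, in electronic energy, a conductor-like polarizable continuum model of acetonitrile in place of the gas phase moves the barrier, counted from the reactant at its lowest located minimum, by 0.7 kcal/mol: the two values count as about the same. And finally, at B3LYP-D3(BJ)/def2-SVP, in electronic energy, the SMD (solvation model based on density) continuum model of acetonitrile in place of the gas phase moves the barrier, counted from the reactant at its lowest located minimum, by 0.9 kcal/mol: the two values count as about the same.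

Now to where the step leads. The step ends with a -43.9 kcal/mol reaction energy in electronic energy between the minima at the two ends of the path at ωB97M-V/def2-TZVP//B3LYP-D3(BJ)/def2-SVP in the gas phase. We also have a -40.5 kcal/mol reaction energy in electronic energy between the minima at the two ends of the path at B3LYP-D3(BJ)/def2-SVP in the gas phase.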